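Look at the groups on the reacting atoms as you read the step `O[C:4](O)=[O:7].C=[CH:3][O:6]N>>C=[CH:3][O:7][C:4](O)(O)[O:6]N`. On the left stands carbonic acid, and its C4 carries two hydroxyl groups and a double bond to O7. The partner is a vinyl compound: C3 bears one hydrogen, a double bond to the methylene end, and a single bond to O6, and O6 in turn carries an amino group. The steps classed with this one are steps that start from two molecules, taken from a public data set and computed anew; they share one pattern of bonds with it: two carbon-oxygen bonds form, a carbon-oxygen bond breaks and a carbon-oxygen double bond becomes a single bond. The sorting looks at the changing bonds and at which of them share an atom, at nothing beyond in the molecules; the members hold up to 10 non-hydrogen atoms.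

Which bonds have to change between these two molecules? On the vinyl side, C3-O6 breaks. Then C4-O6 forms, a new bond from O6 to the carbon of the acid. In the same step O7-C3 forms, and C4-O7 drops to a single bond. Which atoms make up the ring at the saddle point? You can name them from those four bonds: C3, O6, C4 and O7, a ring of four atoms. And what is new in the product? O7 now bridges C3 and C4, and C4 bears four singly bonded oxygens: its two hydroxyl groups, O7, and O6 with the amino group on it.

Barriers from the separated molecules, in electronic energy, in the gas phase, on geometries optimised at B3LYP-D3(BJ)/def2-SVP. Between B3LYP/def2-SVP and B3LYP-D3(BJ)/def2-SVP this step's barrier moves by -4.1 kcal/mol: from 69.1 kcal/mol to 65.0 kcal/mol. For that change the class's median is -4.5 kcal/mol over 102 steps computed alike; eight of ten lie between -6.0 kcal/mol and -3.7 kcal/mol; this step lies inside that span. Take the barrier at B3LYP/def2-SVP of a next step computed alike and add the median of its class; the barrier at B3LYP-D3(BJ)/def2-SVP should lie within 1.5 kcal/mol of that: the sum lay that near in eight of ten or more of the steps counted. This step's own barriers, 69.1 kcal/mol at B3LYP/def2-SVP and 65.0 kcal/mol at B3LYP-D3(BJ)/def2-SVP, differ by 4.1 kcal/mol; the sum with the median, 64.6 kcal/mol, is 0.4 kcal/mol off, within the allowance. The 102 steps counted include this step.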